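The reactant end of the path holds two molecules, `C=C[N:7]=[N+:9]=[N-:3]` and `C1COC([C:2]#[CH:4])O1`; as drawn, they give `C=C[n:7]1[n:9][n:3][cH:4][c:2]1C1OCCO1`. As drawn, from left to right, this step is a 1,3-dipolar cycloaddition of an azide to an alkyne. In the azide, N7 carries a carbon-carbon double bond on one side and is double-bonded to N9 on the other. N9 bears a formal positive charge and is in turn double-bonded to N3, which bears a formal negative charge. N7 and N3 are therefore the two ends of a chain of three nitrogens. In the alkyne, C2 and C4 are joined by a triple bond. C4 carries a hydrogen, and C2 carries the acetal ring. That ring is five-membered, with three carbons and two oxygens, and it stays as drawn in the product. Two new bonds form, N7-C2 and N3-C4, each joining one end of the nitrogen chain to one end of the triple bond. The product holds a new five-membered ring of three nitrogens and two carbons. N9-N3 and C2-C4 both stand in that new ring. The atoms to follow along the path are N7, C2, N3 and C4.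

For all that comes next, energies are given in electronic energy at B3LYP-D3(BJ)/def2-SVP in the gas phase and a barrier is counted from the complex of the two partners, unless something else is named. In the same way, by bond order is meant the Wiberg bond order in the IAO basis, by charge the IAO charge. The path runs in one stage.

Where does the transition state lie? 31% of the stretch of the path in which the bonds change lies before the transition state. Is that transition state early or late? Early or late is judged here by the bond orders: on average the two forming bonds have come 22% of their way at the transition state (early under 40%, late over 60%), which makes it early; the place on the way, in per cent of the stretch, is a second measure. What separates N7 from C2 and N3 from C4 at the transition state? At 31% of the stretch of the path in which the bonds change, the electronic energy at B3LYP-D3(BJ)/def2-SVP in the gas phase is 16.5 kcal/mol above the complex of the two partners, with N7-C2 at 2.21 Å (bond order 0.25), N3-C4 at 2.15 Å (0.31). How high is the barrier? The calculation gives a 16.5 kcal/mol barrier at B3LYP-D3(BJ)/def2-SVP in the gas phase, in electronic energy, above the complex of the two partners, and beside it stands a 21.8 kcal/mol barrier at ωB97M-V/def2-TZVP//B3LYP-D3(BJ)/def2-SVP in the gas phase, in electronic energy, above the complex of the two partners.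

Beyond the transition state, the atoms to look at are again N7 with C2 and N3 with C4: at 49% of the stretch of the path in which the bonds change, the electronic energy at B3LYP-D3(BJ)/def2-SVP in the gas phase is 11.6 kcal/mol above the complex of the two partners, with N7-C2 at 2.06 Å (bond order 0.47), N3-C4 at 1.91 Å (0.59). Still N7-C2 and N3-C4 are the bonds to look at, now in the last stretch of the change: at 98% of that stretch the energy is -51.2 kcal/mol, with N7-C2 at 1.50 Å (bond order 1.12), N3-C4 at 1.39 Å (1.28). At 98% of that stretch the path is not yet at its end: the energy there lies 18.5 kcal/mol above the minimum at the product end of the path. For the whole step, the calculation gives a reaction energy of -69.7 kcal/mol at B3LYP-D3(BJ)/def2-SVP in the gas phase, in electronic energy, between the minima at the two ends of the path.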